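`CO[c:2]1nc[cH:5][n:9][n:7]1.Fc1ccc(C[C:4]#[CH:1])cc1`

The structures as drawn place a methoxy group on C2 and a methylene on C4, and that methylene carries a benzene ring with a fluorine atom para to it: `CO[c:2]1nc[cH:5][n:9][n:7]1.Fc1ccc(C[C:4]#[CH:1])cc1>>CO[c:2]1nc[cH:5][cH:1][c:4]1Cc1ccc(F)cc1.[N:9]#[N:7]`. The step drawn here, read from left to right, is a Diels-Alder reaction of a triazine or pyridazine with an alkyne in which dinitrogen leaves in the same kinetic step. From the saddle point the path followed at this level leads down to the aromatic ring and dinitrogen and passes the bicyclic adduct's geometry without stopping at a minimum. The triazine `CO[c:2]1nc[cH:5][n:9][n:7]1` is a six-membered ring with three nitrogen atoms. N7 and N9 are adjacent, and N7 is bonded to C2 and N9 to C5. C5 bears one hydrogen atom. C2 and C5 stand para to each other in the ring: N7 and N9 form one path between them, and an unlabelled nitrogen and an unlabelled carbon form the other. The alkyne `[CH:1]#[C:4]Cc1ccc(F)cc1` has its triple bond between C4 and C1, and C1, the terminal carbon, bears one hydrogen atom. Two bonds form, C2-C4 and C5-C1. Two bonds break, C2-N7 and N9-C5. The atoms N7 and N9 leave the ring as dinitrogen, `[N:9]#[N:7]`, joined by a triple bond. In the new pyridine ring of `CO[c:2]1nc[cH:5][cH:1][c:4]1Cc1ccc(F)cc1`, C4 and C1 stand in place of N7 and N9, and the alkyne's triple bond has become the ring bond C4-C1. The adjacent ring carbons C2 and C4 now bear the methoxy group and the fluorobenzyl group, and C5 and C1 each bear one hydrogen atom. Both barriers start from the separated molecules; B3LYP-D3(BJ)/def2-SVP, gas phase, is the level of geometries, harmonic frequencies and energies alike; in this class two molecules meet at the saddle point. Zero-point energy is what a molecule's vibrations keep at absolute zero; a barrier takes in its change from starting point to saddle point. This step has an electronic barrier of 19.6 kcal/mol; with zero-point energy it stands at 20.4 kcal/mol: a correction of +0.8 kcal/mol. 296 steps of the class are counted: their median correction is +0.8 kcal/mol, and four of five run from +0.5 kcal/mol to +1.1 kcal/mol; this step's correction lies inside that range. A margin of 0.3 kcal/mol around the electronic barrier plus 0.8 kcal/mol took in at least four in five of these steps: keep it for a further step. Here: 19.6 kcal/mol plus 0.8 kcal/mol makes 20.4 kcal/mol, against 20.4 kcal/mol computed: 0.0 kcal/mol apart, inside the margin.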